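Student: Given `N#C[C:3]#[N+:1][N-:9]c1ccccc1.N#CC[N:2]=[CH2:5]>>N#CC[N:2]1[C:3](C#N)=[N:1][N:9](c2ccccc2)[CH2:5]1`, which bonds change, and how far along its path does the saddle point of this step lie?

Tutor: Two bonds have to be made, C3-N2 and N9-C5. C3-N1 drops from a triple to a double bond, and N2-C5 drops from a double to a single bond. The step drawn here, read from left to right, is a 1,3-dipolar cycloaddition of a nitrile imine to an imine. Let us read the two partners in turn, atom by atom. The nitrile imine `N#C[C:3]#[N+:1][N-:9]c1ccccc1` offers a chain of three reacting atoms: C3, N1 and N9. C3 is joined to N1 by a triple bond as drawn, N1 carries a formal positive charge, and N9 carries a formal negative charge. C3 bears a cyano group, and N9 bears a phenyl ring. N1 sits in the middle of the chain and bears no group of its own. The imine `[CH2:5]=[N:2]CC#N` offers two reacting atoms, N2 and C5, joined by a double bond. C5 is a methylene end with two hydrogens and no other group. N2 bears a cyanomethyl group, so a methylene carbon stands next to N2 and carries the second cyano group of the system.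

Now look at the other side of the arrow. The product `N#CC[N:2]1[CH2:5][N:9](c2ccccc2)[N:1]=[C:3]1C#N` has a five-membered ring made of N2, C3, N1, N9 and C5, and it has no formal charges as drawn. C3 is now bonded to N2 and N1 and keeps its cyano group. C5 has become a ring methylene between N2 and N9. N9 keeps its phenyl ring, and N2 keeps its cyanomethyl group. N1-N9 is drawn as a single bond on both sides of the arrow. Neither drawn structure shows any bond broken outright: every atom of both partners stays in the one product. At the saddle point the reacting atoms form a ring of five atoms, with C3-N2 and N9-C5 both in the making. At B3LYP-D3(BJ)/def2-SVP in the gas phase: electronic energies, counted from the complex of the two partners; a bond's progress is the share made of its change in Wiberg bond order between the path's two ends. The barrier comes to 7.4 kcal/mol, the reaction energy to -51.4 kcal/mol. At the saddle point C3-N2 measures 2.15 Å (bond order 0.25) and N9-C5 measures 2.48 Å (bond order 0.16). At the saddle point the two forming bonds have come 20% of their way on the mean; its class, 39 steps computed alike, has a median of 21%, with eight of ten from 19% to 24%: this step lies at the lower edge of that span, within a point of its end. Halved at the median of their reaction energies, -52.4 kcal/mol, these steps show a median of 20% at the saddle points of the more downhill half and of 22% in the other half: 2 points apart, the more downhill half the less far along, but step by step the tie is weak (a correlation of +0.39 between reaction energy and progress; under +0.50): in this class the two halves do not part clearly; this step is of the less downhill half. The 154 classes computed alike, cut in three by their median reaction energies: in the most downhill third (-108.0 kcal/mol to -35.0 kcal/mol) the classes' saddle points lie at a median of 26%, in the middle third at 39%, in the third at the uphill end (-10.0 kcal/mol to +38.3 kcal/mol) at 51%; this step's class, at -52.4 kcal/mol, is of the first third; for related steps textbooks know this direction, the more downhill the earlier the saddle point, as the Hammond postulate. Within 3 points of the median of this step's class: there lie eight of ten or more of its steps, and so much a next step of the class has to allow for.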